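What does one see first in `C/[CH:1]=[CH:4]/OC(F)(F)F.Fc1c(F)c(F)c([C:9](=[O:8])[O:2][OH:3])c(F)c1F>>C[C@@H:1]1[C@@H:4](OC(F)(F)F)[O:3]1.Fc1c(F)c(F)c([C:9]([OH:8])=[O:2])c(F)c1F`? The forecaster reasoned that the ether oxygen on C4 would push electron density onto C1. The step drawn here, read from left to right, is an epoxidation of an alkene by a peracid (the Prilezhaev reaction). Partner A is `C/[CH:1]=[CH:4]/OC(F)(F)F`, which bears C1 and C4, and partner B is `[O:8]=[C:9]([O:2][OH:3])c1c(F)c(F)c(F)c(F)c1F`, which bears O2, O3, H3, O8 and C9. In the drawing, C1 carries the methyl group and C4 carries the oxygen of the trifluoromethyl ether. Three bonds form, C1-O3, C4-O3 and H3-O8, and two break, O3-H3 and O3-O2. One product holds a three-membered ring of two carbons and one oxygen.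

C1 should then be the nucleophilic end, and C4 should carry the partial positive charge as O3 approaches. The forecaster thought the trifluoromethyl group would dampen the donation of that oxygen, yet the alkene should stay somewhat richer than a simple alkene. The forecaster reasoned that the fluorinated ring would make partner B a stronger oxygen donor. The forecaster concluded that these effects should give a barrier beneath that of a plain alkene with an ordinary peracid. O3 should sit closer to C1 than to C4, since the weakened ether oxygen would only partly support cationic character at C4. The forecaster assumed that the proton transfer would trail the oxygen transfer, so O3-H3 should be stretched only slightly at the saddle point. O3-O2 should be elongated but still unbroken. The forecaster inferred that the transition state should be early, with long new carbon-oxygen bonds and a proton still on O3 in an exothermic step.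

What has to be known now is how the saddle point is built. Where does O3 stand with respect to C4? The new bond must arrive at C4-O3 measuring 1.41 Å at the product end of the path, and the optimised saddle point has C4-O3 measuring 2.22 Å at the transition state. The forecast of 2.25 Å for C4-O3 is 0.03 Å longer than the calculated value and counts as a hit. And the other alkene carbon? C4-O3 at the transition state, 2.22 Å, is longer than C1-O3, 1.98 Å.

Next, the proton, which has to leave O3 and reach O8. The path begins with O3-H3 measuring 0.99 Å at the reactant end of the path and arrives at O3-H3 measuring 1.01 Å at the transition state. The forecast of 1.03 Å for O3-H3 is 0.02 Å longer than the calculated value and counts as a hit. How much distance does the proton still have to cross? O3-H3 at the transition state, 1.01 Å, is shorter than H3-O8, 1.70 Å. The peroxide link needs the same check: the path begins with O3-O2 measuring 1.43 Å at the reactant end of the path and arrives at O3-O2 measuring 1.84 Å at the transition state.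

Lengths alone leave open how far each bond has really come, and for that a second measure is needed. The charges are IAO charges and the bond orders are of Wiberg's kind, in the IAO basis, at B3LYP-D3(BJ)/def2-SVP. For the oxygen-oxygen bond, O3-O2 has made 49% of its change in bond order at the transition state. On the carbon side, C1-O3 has made 39% of its change in bond order, and C4-O3 has made 24% of its change in bond order. On the route of the proton, H3-O8 has made 10% of its change in bond order, and O3-H3 has made 7% of its change in bond order. The several forming and breaking bonds have made 26% of their change in bond order on average, with a synchronicity of 0.65 at the transition state. The blind forecast that the transition state would be early holds: the saddle point is early. Does the path pause anywhere on its way? The path runs in one stage. What is the sequence within that stage? Along the path O3-O2 changes before O3-H3, and along the path H3-O8 and O3-H3 change together.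

Which way does electron density travel between the two molecules? Partner A has given up 0.37 e of charge at the transition state, and partner B has taken up 0.37 e of charge at the transition state.

What remains is the energy, and that question has several parts. Energies are given in electronic energy at ωB97M-V/def2-TZVP//B3LYP-D3(BJ)/def2-SVP in the gas phase and a barrier is counted from the complex of the two partners, unless something else is named. Which pair of frontier orbitals lies closer? The gap from the HOMO of partner B to the LUMO of partner A at B3LYP-D3(BJ)/def2-SVP, 7.9 eV, is larger than the gap from the HOMO of partner A to the LUMO of partner B at B3LYP-D3(BJ)/def2-SVP, 4.6 eV. Which partner pays for reaching the shape of the saddle point? The electronic distortion energy of partner A at B3LYP-D3(BJ)/def2-SVP in the gas phase, 3.8 kcal/mol, is smaller than that of partner B, 26.8 kcal/mol. Against that cost stands an electronic interaction energy of -19.5 kcal/mol between the two distorted partners at the transition state at B3LYP-D3(BJ)/def2-SVP in the gas phase. What does the whole step release once it is over? The calculation gives a -62.0 kcal/mol reaction energy between the minima at the two ends of the path, in electronic energy at ωB97M-V/def2-TZVP//B3LYP-D3(BJ)/def2-SVP in the gas phase.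

Last comes the question of height. One answer is a barrier of 11.2 kcal/mol above the separated molecules, in electronic energy at B3LYP-D3(BJ)/def2-SVP in the gas phase. The second answer is a barrier of 24.9 kcal/mol above the complex of the two partners, in electronic energy at ωB97M-V/def2-TZVP//B3LYP-D3(BJ)/def2-SVP in the gas phase. The blind forecast of 13.0 kcal/mol for the barrier in electronic energy above the complex of the two partners at ωB97M-V/def2-TZVP//B3LYP-D3(BJ)/def2-SVP in the gas phase lies 11.9 kcal/mol under the calculated value.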